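The forecaster had the drawn structures, the list of bonds that change, the level and the question. It had no energy, no bond length and no charge from the calculation. The step in front of it is this one: `C[C@@H]1[C@@H](CO)[C@H:4]2[CH:5]=[CH:9][C@@H:3]1[N:6]=[N:1]2>>C[C@@H]1[C@@H](CO)[CH:4]=[CH:5][CH:9]=[CH:3]1.[N:6]#[N:1]`.

As drawn, from left to right, this step is a retro-Diels-Alder loss of dinitrogen from the bridged adduct of an azine and an alkene or allene.

Read the left side atom by atom. C3 and C4 are the two bridgeheads, and three two-atom bridges join them. One bridge is the nitrogen pair N6 and N1, joined by a double bond. A second is the carbon pair C5 and C9, also joined by a double bond. The third is a saturated pair of carbons: the one bonded to C3 bears a methyl group, and the one bonded to C4 bears a hydroxymethyl group. On the right side the nitrogen pair has left as dinitrogen, and a six-membered carbon ring with two double bonds stays behind. C3-N6 and N1-C4 break. N6-N1 rises to a triple bond, C3-C9 and C4-C5 rise to double bonds, and C5-C9 drops to a single bond.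

From these structures the forecaster reasoned that six electrons would move around a cycle. It reasoned that the step should be concerted. The forecaster judged that the methyl and hydroxymethyl groups would exert only mild and similar effects. Neither bridgehead should be favoured, and the two breaking bonds should stretch to nearly the same degree. The forecaster expected a large driving force from the nitrogen triple bond and the conjugated diene. So strongly exothermic a loss should pass through an early transition state. The two carbon-nitrogen bonds would then be only moderately stretched beyond a normal single bond. The forecaster reasoned that the incipient dinitrogen would stabilise the transition state and keep the barrier down. The forecaster concluded with a figure for the barrier, a length for each breaking bond and an early transition state.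

Now to the calculation, and to the energy of the step. Unless the sentence names something else, read every energy as electronic energy at ωB97M-V/def2-TZVP on geometries from B3LYP-D3(BJ)/def2-SVP in the gas phase and every barrier as measured from the reactant at its lowest located minimum. Going from the bicycle to the ring and dinitrogen, the calculation arrives at a reaction energy of -37.9 kcal/mol at ωB97M-V/def2-TZVP//B3LYP-D3(BJ)/def2-SVP in the gas phase, in electronic energy, between the separate, relaxed molecules of the two sides.

How high is the climb on the way there? On the geometries optimised at B3LYP-D3(BJ)/def2-SVP, the saddle point's and those of the minima on both sides, the barrier in electronic energy above the reactant at its lowest located minimum in the gas phase comes to 8.0 kcal/mol at B3LYP-D3(BJ)/def2-SVP, 6.5 kcal/mol at B3LYP/6-31G(d), 9.0 kcal/mol at M06-2X/6-311+G(d,p), 10.2 kcal/mol at PBE0-D3(BJ)/def2-TZVP and 10.2 kcal/mol at ωB97M-V/def2-TZVP. The blind forecast of 23.0 kcal/mol for the barrier in electronic energy above the reactant at its lowest located minimum at ωB97M-V/def2-TZVP//B3LYP-D3(BJ)/def2-SVP in the gas phase was 12.8 kcal/mol too high.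

What does a solvent do to that climb? At B3LYP-D3(BJ)/def2-SVP, in electronic energy, the SMD (solvation model based on density) continuum model of toluene in place of the gas phase moves the barrier, counted from the reactant at its lowest located minimum, by 0.8 kcal/mol: the two values count as about the same. At B3LYP-D3(BJ)/def2-SVP, in electronic energy, the SMD (solvation model based on density) continuum model of acetonitrile in place of the gas phase raises the barrier, counted from the reactant at its lowest located minimum, by 1.4 kcal/mol.

Next comes the structure at the top of the climb. The two bonds that break begin with a C3-N6 distance of 1.52 Å at the reactant end of the path and an N1-C4 distance of 1.52 Å. The saddle point has a C3-N6 distance of 1.81 Å at the transition state. The forecast of 2.05 Å for C3-N6 was 0.24 Å too long. Then the partner bond: the optimised structure has an N1-C4 distance of 1.83 Å. The forecast of 2.10 Å for N1-C4 was 0.27 Å too long.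

Distances alone leave open what is happening to the bonding, and that is a question for bond orders and charges. Charges are IAO charges and bond orders are Wiberg bond orders in the IAO basis, at B3LYP-D3(BJ)/def2-SVP. The two breaking bonds come to a C3-N6 bond order of 0.59 at the transition state and an N1-C4 bond order of 0.58. The nitrogen pair and the carbon skeleton are on the move at that same point, with an N6-N1 bond order of 2.32, a C3-C9 bond order of 1.25 and a C4-C5 bond order of 1.25. The old carbon double bond shows a C5-C9 bond order of 1.59.

Charges are worth a look atom by atom, each beside its starting value. One breaking bond begins with a charge of -0.06 e on C3 at the reactant end of the path and a charge of -0.11 e on N6, and the saddle point has a charge of -0.07 e on C3 at the transition state and a charge of -0.08 e on N6. The other begins with a charge of -0.06 e on C4 at the reactant end of the path and a charge of -0.10 e on N1, and the saddle point has a charge of -0.08 e on C4 at the transition state and a charge of -0.08 e on N1.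

How do the two bonds share the work? The saddle point is a genuine one, with a single imaginary frequency of 499i cm-1. C3-N6 makes up 51% of the stretching of the two breaking bonds in the imaginary mode, and N1-C4 makes up 49% of the stretching of the two breaking bonds in the imaginary mode. The path has a single stage, and along the path N1-C4 and C3-N6 change together. The optimised structure has a synchronicity of 0.99 at the transition state.

The last question is how far along the path the saddle point lies. C3-N6 has covered 36% of the way to its product bond order at the transition state, and N1-C4 has covered 37% of the way to its product bond order. On average the two breaking bonds stand at 36% of their change in bond order. The blind forecast that the transition state would be early holds: the transition state is early.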